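Student: If I see only the drawn structures of this ring cleavage, what could I say about its transition state and its barrier, and how does that compare with the calculation?

Let me begin with what a forecaster thought on seeing the structures, namely `C[C@@H:2]1[C:3](=O)[CH2:5][CH2:8]1>>C[CH:2]=[C:3]=O.[CH2:5]=[CH2:8]`. The forecaster reasoned that a four-membered ring splits here into a ketene piece and an alkene piece. It reasoned that nothing new is joined between atoms that were apart, so that all compensation should come from the opening of the ring and from the new pi bonds.

For reference, here is what the drawing itself says. The reactant `C[C@@H:2]1[C:3](=O)[CH2:5][CH2:8]1` is a ring of four carbon atoms, with a methyl group on C2 and the carbonyl oxygen on C3. C2-C8 breaks and C5-C3 breaks. C2-C3 rises to a double bond, and C8-C5 rises to a double bond. The products are `CC=C=O` and `C=C`.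

Now the forecaster's reasoning on the two breaking bonds. The forecaster argued that the methyl group on C2 should steady whatever radical or cationic character builds up at C2 as its bond to C8 stretches. It reasoned that the carbonyl group would let the growing ketene piece take up electron density. The forecaster therefore expected C2-C8 to be very long at the saddle point. It pictured C5-C3 as only moderately stretched, and it thought that the carbonyl carbon would keep this bond tight.

On the barrier, the forecaster reasoned that the cost should be roughly that of breaking one ring bond, with part of it paid back by the developing pi systems. It expected the relief from opening the ring to be small beside the cost of stretching two sigma bonds, and it expected two closed-shell fragments to come out. As to the look of the transition state, the forecaster pictured one bond largely gone and the other only partly weakened, and it judged that the saddle point would be central.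

The data set of Grambow, Pattanaik and Green gives the saddle point and the energies at ωB97X-D3/def2-TZVP: electronic energies in the gas phase, each side as the set optimised it, the molecules of a side together as one complex. Ours, at B3LYP-D3(BJ)/def2-SVP on the set's geometries, are the bond orders (Wiberg, IAO basis), the IAO charges and any energy named at that level. The set checked that the motion of the imaginary mode fits the bonds that change, and it reports no path followed down from the saddle point.

We take the geometry before anything else. The optimised ring has a C2-C8 distance of 1.55 Å in the reactant and a C5-C3 distance of 1.53 Å. Beside that picture, the saddle point shows a C2-C8 distance of 2.50 Å at the transition state. For this bond, the forecast of 2.35 Å for C2-C8 is 0.15 Å shorter than the calculated value and counts as a hit. The other breaking bond, the one at the carbonyl carbon, appears with a C5-C3 distance of 1.77 Å. Here the forecast of 1.95 Å for C5-C3 is 0.18 Å longer than the calculated value.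

The bond orders describe the same picture in another currency. Among the four reacting atoms, which form a ring of four atoms at the saddle point, the calculation finds C2-C8 with a bond order of 0.25 and C5-C3 with a bond order of 0.55. The two bonds that gain double-bond character in the drawing come out as C2-C3 with a bond order of 1.39 and C8-C5 with a bond order of 1.33. Expressed as shares of each bond's change, C2-C8 has made 75% of its change in bond order, and C5-C3 has made 42% of its change in bond order. Averaged, the two breaking bonds have made 58% of their change in bond order on average. On the position of the saddle point, the blind forecast that the transition state would be central holds: the transition state is central.

The vibrational analysis of this structure yields a single imaginary frequency of 333i cm-1.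

That leaves the energies. Between the two sides the data set has a 29.8 kcal/mol reaction energy. For the way back, ketene piece and alkene closing to the ring, there is a reverse barrier of 27.1 kcal/mol above the products' complex. In the forward direction, the one you asked about, the result is a barrier above the reactant that comes to 56.9 kcal/mol. Against that number, the blind forecast of 53.0 kcal/mol for the barrier lies 3.9 kcal/mol under the calculated value.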